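Bonds to make across `COC[C:6](=[O:5])[CH:7]=[C:3]=[O:9].C[C:2]#[CH:10]>>COC[c:6]1[o:5][c:2](C)[cH:10][c:3](=[O:9])[cH:7]1`: O5-C2 and C3-C10. Nothing has to be cut outright, because every atom keeps the neighbours it starts with and gains at most one new one.

The step drawn here, read from left to right, is a [4+2] cycloaddition of an alpha-oxoketene with an alkyne to a 4H-pyran-4-one.

The left partner is `COC[C:6](=[O:5])[CH:7]=[C:3]=[O:9]`. Its ketone carbon C6 holds O5 by a double bond and bears a methoxymethyl group. C6 is joined by a single bond to C7, a carbon with one hydrogen, and C7 is double-bonded to the ketene carbon C3, whose other double bond goes to O9. The right partner is propyne, `[CH:10]#[C:2]C`: C2 is the internal alkyne carbon and bears the methyl group, while C10 is the terminal carbon with its one hydrogen.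

On the product side stands `COC[c:6]1[cH:7][c:3](=[O:9])[cH:10][c:2](C)[o:5]1`, a single molecule with a six-membered ring. O5 is now the ring oxygen, flanked by C6 with its methoxymethyl group and by C2 with its methyl group. The terminal alkyne carbon C10 is the one bonded to the ketene carbon C3, and C3 is the ring's ketone carbon, carrying O9. Read from the drawing, O5-C6 drops to a single bond, C6-C7 rises to a double bond and C7-C3 drops to a single bond. C2-C10, a triple bond on the left, is a double bond on the right.

A single level serves throughout, B3LYP-D3(BJ)/def2-SVP in the gas phase, for geometries and harmonic frequencies too; each reaction energy is the difference between the separate, relaxed molecules of the two sides: what the product side has, less what the reactant side has; throughout this class two molecules become one. This step's reaction energy: -59.6 kcal/mol in electronic energy, -53.9 kcal/mol with zero-point energy; the correction is +5.7 kcal/mol. Zero-point energy is what vibrations hold even at absolute zero; where two molecules join, part of their translation and rotation turns into new vibrations, which add to the product side's zero-point energy. Taking every class together, over 22,029 computed steps in which two molecules become one, none larger than 28 non-hydrogen atoms, the correction has a median of +4.5 kcal/mol, and four in five lie between +3.4 kcal/mol and +5.6 kcal/mol; without a class to go by, the estimate is the electronic reaction energy plus 4.5 kcal/mol, give or take 1.1 kcal/mol. That count is mostly of cycloadditions, though, and a whole class of any kind can lie outside its margin. Narrowed to this class (277 counted steps) the median correction is +5.6 kcal/mol and four in five fall between +5.1 kcal/mol and +6.2 kcal/mol; this step lies inside that range. To estimate the reaction energy with zero-point energy of a further step of this class, add 5.6 kcal/mol to its electronic reaction energy and allow 0.6 kcal/mol (how far that range reaches from its median); what the margin covers is the correction's spread, not the error of a reaction energy. For this step the coarser estimate is -55.1 kcal/mol, the computed value -53.9 kcal/mol: 1.2 kcal/mol away, outside the coarser rule's margin of 1.1 kcal/mol. By the class's median, -59.6 kcal/mol plus 5.6 kcal/mol, the estimate for this step is -54.0 kcal/mol: a gap of 0.1 kcal/mol to the computed -53.9 kcal/mol, inside the class's margin of 0.6 kcal/mol; on this step the class's rule is the closer of the two.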